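`Clc1cccc([C:4]#[N+:2][O-:7])c1.C[C:1]#[C:8]Br>>C[c:1]1[c:4](-c2cccc(Cl)c2)[n:2][o:7][c:8]1Br`

`CC(C)[C:4]#[N+:2][O-:7].C[C:1]#[C:8]Br>>CC(C)[c:4]1[n:2][o:7][c:8](Br)[c:1]1C`

The pair shown is made of two reactions of a single class: each time, from left to right as drawn, a 1,3-dipolar cycloaddition of a nitrile oxide to an alkyne.

The 3-chlorophenyl member and the isopropyl member have the same alkyne on the left-hand side: C1 carries a methyl group, C8 carries a bromine atom, and C1-C8 is a triple bond. Beside the alkyne stands a nitrile oxide, the chain C4-N2-O7, with a triple bond C4-N2, a positive formal charge on N2 and a negative formal charge on O7. The right-hand side is one molecule, an isoxazole: a five-membered ring of C1, C4, N2, O7 and C8 that carries no formal charges. Two bonds form, C4-C1 and O7-C8. No drawn connection between two atoms is gone, but C4-N2 and C1-C8 are no longer triple bonds on the right-hand side. The one group that is changed is the substituent on C4: a 3-chlorophenyl group in the 3-chlorophenyl member, an isopropyl group in the isopropyl member. On each side this group is bonded directly to C4, an atom whose bonds change. In the nitrile oxide, C4 is the end of the chain; in the isoxazole, it is the ring carbon between C1 and N2. The chlorine atom of the 3-chlorophenyl group sits on the ring carbon two bonds from the one bonded to C4.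

Both reaction energies are defined alike: the difference between the separate, relaxed molecules of the two sides, with the left-hand side subtracted; the reaction energies compared come from the single level B3LYP-D3(BJ)/def2-SVP, for the gas phase; lower means more negative or less positive, and a lower member is named only where the two differ by more than 1.0 kcal/mol; the same structures, optimised at B3LYP-D3(BJ)/def2-SVP, are used for both kinds of energy, and the harmonic frequencies come from that level; the conditions behind a free energy are an ideal gas at 1 atm for each molecule, and 298.15 K; a product that is one molecule has less free motion than the two reactants had, and only the free energy counts that loss of entropy.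

Taken in electronic energy, the reaction energy is -80.7 kcal/mol in the 3-chlorophenyl member's case and -81.5 kcal/mol in the isopropyl member's, 0.8 kcal/mol from each other: no lower member is named.

The 3-chlorophenyl member has a reaction energy of -63.2 kcal/mol in free energy, the isopropyl member one of -64.6 kcal/mol; the isopropyl member's reaction energy is the lower of the two, by 1.4 kcal/mol.

The difference, the isopropyl member's reaction energy less the 3-chlorophenyl member's, is itself a reaction energy: that of a formal exchange, the isopropyl member's reaction run forwards and the 3-chlorophenyl member's run backwards.

The step from electronic energy to free energy changes the reaction energy of the 3-chlorophenyl member by +17.5 kcal/mol and that of the isopropyl member by +16.9 kcal/mol; with its sign, the difference is -0.8 kcal/mol before and -1.4 kcal/mol after the change, 0.6 kcal/mol apart.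

Within the class (245 counted pairs from 172 reactions), the median sizes are 17.8 kcal/mol for the shift of a reaction energy and 0.7 kcal/mol for the change of a difference; in eight pairs out of ten the change stays at 1.3 kcal/mol or less; 156 pairs can be ranked in electronic energy, and in free energy the ranking is unchanged in 143, reversed in none and lost, as too close, in 13; the pairs counted for the class include this pair.

Given a further pair from this class, no correction is applied: the difference in electronic energy is taken over in free energy, and eight times out of ten that misses by 1.3 kcal/mol or less; the ranking is kept in 143 of 156 ranked pairs; a difference changes by 0.7 kcal/mol in the median, a reaction energy on its own shifts by 17.8 kcal/mol: at least twice as much; whether the harmonic treatment is right in itself, these counts do not say.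

Held against that rule, this pair's difference changes by 0.6 kcal/mol, within the rule's 1.3 kcal/mol; the call is too close in electronic energy; in free energy the lower reaction energy belongs to the isopropyl member.

How often such an estimate holds was counted on some computed cases of the class; for further cases it may hold less often.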